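How high is the barrier for opening this nitro-bearing ring, and how far does the number differ from one calculation to the next?

Let us take the labelled atoms of `C[C@@H:6]1[O:9][CH:3]=[C:8]1[N+](=O)[O-]>>C/[CH:6]=[C:8](\[N+](=O)[O-])[CH:3]=[O:9]` one at a time. C6 carries a methyl group and a hydrogen, and it is a stereocentre in the reactant. C8 carries the nitro group and has no hydrogen. C3 carries one hydrogen. O9 carries nothing beyond its two ring bonds. Read round the left-hand structure and you pass C6, O9, C3 and C8 and arrive back at C6, so the reactant is a four-membered ring with one oxygen in it and one carbon-carbon double bond, between C3 and C8.

Now read the right-hand structure. The ring is gone. An open chain runs from the methyl group through C6 to C8, and C8 holds both the nitro group and C3. C3 is now an aldehyde carbon, with O9 as its carbonyl oxygen. C6 has stopped being a stereocentre and has become an alkene carbon, still with its methyl group and its hydrogen.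

Both sides hold the same atoms, so this is an isomerisation: one molecule goes in and one comes out. The list of changes is short. O9-C6 breaks. O9-C3 rises to a double bond. C8-C6 rises to a double bond. C3-C8 drops to a single bond. No new pair of atoms becomes bonded. C8 is doubly bonded on both sides of the arrow, and its partner changes from C3 to C6. The bonds to the nitro group and to the methyl group stay as they are in both drawings.

What remains is the height of the pass between these two structures. Each number in a solvent rests on single points at the gas-phase geometries, in electronic energy at B3LYP-D3(BJ)/def2-SVP, and is set against the gas phase; the barrier is counted from the minimum at the reactant end of the path; up to 0.5 kcal/mol counts as about the same. For this ring opening the calculation finds a barrier of 19.0 kcal/mol in the gas phase. Acetonitrile lowers the barrier by 1.7 kcal/mol in the conductor-like model and lowers it by 1.6 kcal/mol in SMD. Toluene lowers the barrier by 0.9 kcal/mol in the conductor-like model and lowers it by 0.8 kcal/mol in SMD. Acetonitrile leaves the barrier 0.8 kcal/mol below where toluene leaves it, both in the conductor-like model. The charges are IAO charges. The labelled atoms are C6, O9, C3 and C8 as drawn, the ring atoms of the reactant, and the bonds that change at them are O9-C6, O9-C3, C8-C6 and C3-C8. The labelled atoms bear 0.18 e more charge, whatever its sign, at the transition state than at the reactant end of the path. In every 100 steps computed alike whose labelled atoms bear over 0.10 e more charge, signs aside, at the transition state, acetonitrile in the conductor-like model lowers the barrier in 64, raises it in 16 and leaves it about the same in 20: this step belongs to the 64 with the lower barrier; in SMD acetonitrile lowers this step's barrier.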